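Of the two ring bonds that must break in `C[N:2]1[C:9](=O)[CH2:4][C@@:8]1(C)C1OCCO1>>C[N:2]=[C:9]=O.C[C:8](C1OCCO1)=[CH2:4]`, which one gives way first?

The step drawn here, read from left to right, is a [2+2] cycloreversion of a beta-lactam to an alkene and an isocyanate.

The reactant is a four-membered ring of one nitrogen and three carbons, and a second ring, five-membered with two oxygen atoms, hangs on its quaternary carbon. That carbon is C8, which also bears a methyl group. Next to it stands the methylene carbon C4, joined in turn to the carbonyl carbon C9, and C9 closes the ring through N2, the nitrogen with the other methyl group. Reading across the arrow, C4-C9 breaks and C8-N2 breaks, so the ring falls into two molecules. N2-C9 rises to a double bond in the fragment that keeps the carbonyl oxygen, and C4-C8 rises to a double bond in the fragment that keeps the oxygen-bearing ring. Two questions stand open. Do the two bonds change in one stage, or does the path pass through a separate stage with one bond gone? And where between reactant and products does the saddle point lie?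

Start with the distances. The intact ring has C4-C9 measuring 1.54 Å at the reactant end of the path and C8-N2 measuring 1.47 Å. The optimised saddle structure has lengths of 1.85 Å for C4-C9 and 2.40 Å for C8-N2 at the transition state, and it carries a single imaginary frequency of 512i cm-1. For a scale on these distances, note that the charges are IAO charges and the bond orders are of Wiberg's kind, in the IAO basis, at B3LYP-D3(BJ)/def2-SVP.

Which of the two breaking bonds has travelled further? The bond order of C8-N2 at the transition state, 0.11, is smaller than that of C4-C9, 0.50. In terms of progress, C8-N2 has covered 89% of the way to its product bond order at the transition state, while C4-C9 has covered 47% of the way to its product bond order. The two ring bonds that remain stand at a bond order of 1.37 for C4-C8 and a bond order of 1.56 for N2-C9. For the pair of breaking bonds, the calculation gives a synchronicity of 0.69 at the transition state.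

What moves in the imaginary mode itself? C4-C9 makes up 82% of the stretching of the two breaking bonds in the imaginary mode, and C8-N2 makes up 18% of the stretching of the two breaking bonds in the imaginary mode.

Which end of C8-N2 takes up charge as that bond parts? The calculation starts from N2 with a charge of -0.20 e at the reactant end of the path and C8 with a charge of 0.13 e. These become N2 with a charge of -0.47 e at the transition state and C8 with a charge of 0.19 e.

The open questions can now be closed. Along the path the bonds change in one stage, and along the path C8-N2 changes before C4-C9. On average the two breaking bonds stand at 68% of their change in bond order at the transition state, and the saddle point is late.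

How high is the climb to this structure, and where does the step end? Unless something else is named, barriers are counted from the minimum at the reactant end of the path and given in electronic energy, in the gas phase, at ωB97M-V/def2-TZVP//B3LYP-D3(BJ)/def2-SVP. For this cleavage the calculation gives a 56.9 kcal/mol barrier above the minimum at the reactant end of the path, in electronic energy at ωB97M-V/def2-TZVP//B3LYP-D3(BJ)/def2-SVP in the gas phase. The two fragments close the step with a reaction energy that comes to 17.6 kcal/mol between the minima at the two ends of the path, in electronic energy at ωB97M-V/def2-TZVP//B3LYP-D3(BJ)/def2-SVP in the gas phase.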